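A: Start from the reactant as drawn, `C/N=C1/[C@@H]2[CH2:9][C@@H:3]2[O:4]1`. A three-membered carbon ring shares one edge with a four-membered ring that holds O4. C3 sits at the ring fusion and carries H3, the oxygen O4 and the methylene carbon C9. The other fusion carbon is joined to the ring carbon that bears the exocyclic methylimino group.

B: And the product?

A: It is `C/N=C1/[C@H]([CH3:9])[C-:3]=[O+:4]1`. C3-C9 breaks, so the three-membered ring opens. C3-H3 breaks and C9-H3 forms, so C9 ends as a methyl group on the neighbouring ring carbon. C3 is left with two partners and is drawn with a negative formal charge, double-bonded to a positively charged O4. The reacting atoms C3, C9 and H3 make a ring of three atoms at the transition state.

B: What would one expect from the structures alone?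

A: The forecaster reasoned that the cost of the divalent carbon would set the energetics. It expected that cost to be eased by the opening of the fused rings and by donation from the oxygen lone pair into C3. The forecaster thought the reverse insertion would need almost no barrier, so the transition state should lie only slightly above the product and come late. The forecaster argued that the carbon-carbon bond of the small ring should give way ahead of the hydrogen shift, since the hydrogen could migrate only once C9 pulled away. It expected a single continuous motion with no pause at an intermediate geometry.

B: Then let us walk the path. What are the conventions?

A: For the energies, what follows is electronic energy at B3LYP-D3(BJ)/def2-SVP in the gas phase wherever nothing else is named, with each barrier counted from the minimum at the reactant end of the path. For the bonding, the charges are IAO charges and the bond orders are of Wiberg's kind, in the IAO basis.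

B: Where do the three reacting atoms stand near the start of the stretch?

A: Look at the distance of H3 from C9 and at the ring bond: at 4% of the stretch of the path in which the bonds change the electronic energy at B3LYP-D3(BJ)/def2-SVP in the gas phase is 34.3 kcal/mol above the minimum at the reactant end of the path, with C9-H3 at 2.08 Å (bond order 0.01), C3-H3 at 1.09 Å (0.92), C3-C9 at 1.81 Å (0.84).

B: How high is the top of the path?

A: The calculation gives a barrier of 57.6 kcal/mol in electronic energy above the minimum at the reactant end of the path at B3LYP-D3(BJ)/def2-SVP in the gas phase. A second functional on the same geometries gives a barrier of 56.2 kcal/mol in electronic energy above the minimum at the reactant end of the path at ωB97M-V/def2-TZVP//B3LYP-D3(BJ)/def2-SVP in the gas phase.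

B: And against the expectation?

A: On the height, the blind forecast of 31.0 kcal/mol for the barrier in electronic energy above the minimum at the reactant end of the path at B3LYP-D3(BJ)/def2-SVP in the gas phase came out 26.6 kcal/mol too low.

B: Where along the stretch does that top lie?

A: According to the calculation, the transition state comes at 40% of the stretch of the path in which the bonds change. On the position, the blind forecast that the transition state would be late does not hold: judged by how far the bond changes have come, the transition state is central.

B: Can the bond changes be told apart in sequence?

A: The calculation places their midpoints: C3-C9 reaches half of its change at 41% of the stretch of the path in which the bonds change, and C9-H3 reaches half of its change at 43% of that stretch. On the sequence, the blind forecast that C3-C9 would change before C9-H3 along the path stays open: the calculation does not settle it.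

B: Now the product end. What is there to look at?

A: The new methyl hydrogen on C9 and the gap between C3 and C9: at 98% of the stretch of the path in which the bonds change the electronic energy at B3LYP-D3(BJ)/def2-SVP in the gas phase is 41.0 kcal/mol above the minimum at the reactant end of the path, with C9-H3 at 1.11 Å (bond order 0.92), C3-H3 at 2.11 Å (0.04), C3-C9 at 2.27 Å (0.09). At this level, the transition state lies further above the product end than the forecaster expected.

B: Does the path pause anywhere between those ends?

A: On the shape of the path, the blind forecast that the path would run in one stage holds: the path runs in one stage.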